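The bonds that have to be made and broken all stand in this drawing, which we put on the board: `N#C[C@@H:1]1[C:4](=O)[CH:8]=[C:6]1c1ccccc1F>>N#C/[CH:1]=[C:6](/c1ccccc1F)[CH:8]=[C:4]=O`. One bond breaks, C4-C1. C4-C8 rises to a double bond, C6-C1 rises to a double bond, and C8-C6 drops to a single bond. The oxygen stays on C4, the cyano group on C1 and the fluorophenyl group on C6. The reactant carries a four-membered ring, which the product has lost. As drawn, from left to right, this step is an electrocyclic ring opening of a cyclobutenone to a vinylketene.

One saddle point lies between these two minima, and we want to talk about what its barrier is. How high is it? What happens to that figure when we count another kind of energy? What happens when we keep the geometries and change the method, and what happens when a continuum medium surrounds the molecule? Let us settle the convention before we write any figure down. Here the level is ωB97M-V/def2-TZVP//B3LYP-D3(BJ)/def2-SVP in the gas phase, energies are told in electronic energy and a barrier is measured from the minimum at the reactant end of the path, save where something else is named. On that footing the calculation gives a 25.0 kcal/mol barrier at ωB97M-V/def2-TZVP//B3LYP-D3(BJ)/def2-SVP in the gas phase, in electronic energy, above the minimum at the reactant end of the path.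

We start from this bare electronic energy and walk through the other kinds, one at a time. Zero-point energy comes next, and the saddle point stands at a 23.5 kcal/mol barrier at ωB97M-V/def2-TZVP//B3LYP-D3(BJ)/def2-SVP in the gas phase, in electronic energy with zero-point energy, above the minimum at the reactant end of the path. Enthalpy brings us to a 23.5 kcal/mol barrier at ωB97M-V/def2-TZVP//B3LYP-D3(BJ)/def2-SVP in the gas phase, in enthalpy, above the minimum at the reactant end of the path. Moving on to free energy, we write down a 23.5 kcal/mol barrier at ωB97M-V/def2-TZVP//B3LYP-D3(BJ)/def2-SVP in the gas phase, in free energy (harmonic, 1 atm), above the minimum at the reactant end of the path. The treatment of the low modes is the next thing to vary, and here we have a 23.5 kcal/mol barrier at ωB97M-V/def2-TZVP//B3LYP-D3(BJ)/def2-SVP in the gas phase, in free energy (low modes after Grimme, 1 atm), above the minimum at the reactant end of the path. The standard state of a free energy for dissolved species is the reference concentration at which each species is counted, conventionally a fixed molarity. With that convention we write a 23.5 kcal/mol barrier at ωB97M-V/def2-TZVP//B3LYP-D3(BJ)/def2-SVP in the gas phase, in free energy (harmonic, 1 M), above the minimum at the reactant end of the path. Beside it goes a 23.5 kcal/mol barrier at ωB97M-V/def2-TZVP//B3LYP-D3(BJ)/def2-SVP in the gas phase, in free energy (low modes after Grimme, 1 M), above the minimum at the reactant end of the path. We can make the same comparison at the level that produced the geometries. At B3LYP-D3(BJ)/def2-SVP in the gas phase, electronic energy with zero-point energy in place of electronic energy lowers the barrier, counted from the minimum at the reactant end of the path, by 1.5 kcal/mol. At B3LYP-D3(BJ)/def2-SVP in the gas phase, free energy (low modes after Grimme, 1 atm) in place of electronic energy lowers the barrier, counted from the minimum at the reactant end of the path, by 1.5 kcal/mol.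

Now we leave the kind of energy alone and keep every geometry as it stands, changing the method that evaluates them. Side by side, the barrier in electronic energy above the minimum at the reactant end of the path in the gas phase, always with the saddle point and the minima on both sides as optimised at B3LYP-D3(BJ)/def2-SVP, comes to 22.0 kcal/mol at B3LYP-D3(BJ)/def2-SVP, 22.0 kcal/mol at B3LYP-D3(BJ)/6-31G(d), 26.2 kcal/mol at ωB97X-D/6-311+G(d,p), 27.6 kcal/mol at ωB97X-D/def2-SVP and 25.0 kcal/mol at ωB97M-V/def2-TZVP. Let us set each of these against the level that produced the geometries. From B3LYP-D3(BJ)/def2-SVP to B3LYP-D3(BJ)/6-31G(d)//B3LYP-D3(BJ)/def2-SVP the barrier, counted from the minimum at the reactant end of the path, moves by 0.0 kcal/mol: the two values count as about the same; both barriers are in electronic energy in the gas phase. Next, from B3LYP-D3(BJ)/def2-SVP to ωB97X-D/6-311+G(d,p)//B3LYP-D3(BJ)/def2-SVP the barrier, counted from the minimum at the reactant end of the path, rises by 4.2 kcal/mol; both barriers are in electronic energy in the gas phase. And then, from B3LYP-D3(BJ)/def2-SVP to ωB97X-D/def2-SVP//B3LYP-D3(BJ)/def2-SVP the barrier, counted from the minimum at the reactant end of the path, rises by 5.6 kcal/mol; both barriers are in electronic energy in the gas phase.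

One more set of shifts goes on the board. Going from the gas phase to a conductor-like polarizable continuum model of acetonitrile at B3LYP-D3(BJ)/def2-SVP, in electronic energy, moves the barrier, counted from the minimum at the reactant end of the path, by 0.3 kcal/mol: the two values count as about the same. Going from the gas phase to the SMD (solvation model based on density) continuum model of acetonitrile at B3LYP-D3(BJ)/def2-SVP, in electronic energy, moves the barrier, counted from the minimum at the reactant end of the path, by 0.0 kcal/mol: the two values count as about the same. Going from the gas phase to a conductor-like polarizable continuum model of toluene at B3LYP-D3(BJ)/def2-SVP, in electronic energy, moves the barrier, counted from the minimum at the reactant end of the path, by 0.1 kcal/mol: the two values count as about the same. Going from the gas phase to the SMD (solvation model based on density) continuum model of toluene at B3LYP-D3(BJ)/def2-SVP, in electronic energy, moves the barrier, counted from the minimum at the reactant end of the path, by 0.2 kcal/mol: the two values count as about the same.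

Where does the step lead? The step shows a -3.5 kcal/mol reaction energy at B3LYP-D3(BJ)/def2-SVP in the gas phase, in electronic energy, between the minima at the two ends of the path. It also shows a -1.3 kcal/mol reaction energy at ωB97M-V/def2-TZVP//B3LYP-D3(BJ)/def2-SVP in the gas phase, in electronic energy, between the minima at the two ends of the path.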